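The bonds that have to be made and broken are what you look for in this step: `COC[NH2+:5][BH3-:4].COC[C:8](C)=[O:7]>>COC[NH:5][BH2:4].COC[C@@H:8](C)[OH:7]`. As drawn, from left to right, this step is a transfer of two hydrogens from an amine borane to a carbonyl group. What do you have on the left? One molecule is the amine borane `[BH3-:4][NH2+:5]COC`, with a methoxymethyl group on its nitrogen N5. As drawn, N5 carries a formal plus charge and its boron B4 a formal minus charge. The other molecule is the ketone `COC[C:8](C)=[O:7]`, whose carbonyl group is made up of the carbon C8 and the oxygen O7. And on the right? You find the neutral boron-nitrogen compound `[BH2:4][NH:5]COC` and the alcohol `COC[C@@H:8](C)[OH:7]`. Which bonds are new? H5-O7 forms, and this gives the alcohol its hydroxyl group. H4-C8 forms at the carbon of the former carbonyl group. Which bonds are gone? H5-N5 breaks at the nitrogen, and B4-H4 breaks at the boron. Where does each hydrogen end up, then? The one drawn on the positively charged N5 ends on the oxygen, and the one drawn on the negatively charged B4 ends on the carbon. What becomes of the carbonyl group? C8-O7 drops to a single bond. C8 is a stereocentre in the alcohol, and the drawing gives one enantiomer. On the right, N5 and B4 carry no formal charge. The level is B3LYP-D3(BJ)/def2-SVP in the gas phase, for geometries and harmonic frequencies too; the class is one in which two molecules become two others; for both reaction energies the reactant side's energy is taken off the product side's: a difference between the separate, relaxed molecules of the two sides. This step's reaction energy: -21.6 kcal/mol in electronic energy, -19.4 kcal/mol with zero-point energy; the correction is +2.2 kcal/mol. The correction is a change in zero-point energy, the energy that every vibration keeps even at absolute zero: the product side's less the reactant side's. Leaving the class aside and counting all 2,071 computed steps in which two molecules become two others, none larger than 23 non-hydrogen atoms, around a median of +1.2 kcal/mol, four in five of the corrections lie from -0.2 kcal/mol to +1.8 kcal/mol; for a similar step of a class not counted here: add 1.2 kcal/mol to its electronic reaction energy; margin 1.4 kcal/mol. A step run backwards has the opposite correction, though, so that estimate holds only for steps like those counted. Within the class, over 296 counted steps, the correction has its median at +1.7 kcal/mol; +1.1 kcal/mol to +2.2 kcal/mol holds four of five; this step lies at the upper end of that range. On a further step of the class the estimate of the reaction energy with zero-point energy is its electronic reaction energy plus 1.7 kcal/mol, give or take 0.6 kcal/mol, that range's farthest reach from its median; the two margins come from how far the corrections scatter; the error of the level itself is in neither. The coarser rule, worked on this step, gives -20.4 kcal/mol where the calculation has -19.4 kcal/mol: 1.0 kcal/mol apart, inside the coarser rule's margin of 1.4 kcal/mol. By the class's median, -21.6 kcal/mol plus 1.7 kcal/mol, the estimate for this step is -19.9 kcal/mol: a gap of 0.5 kcal/mol to the computed -19.4 kcal/mol, inside the class's margin of 0.6 kcal/mol; on this step the class's rule is the closer of the two.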